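`COC[NH+:4](COC)[BH3-:2].O=[C:3]=[O:5]`

One thing differs between the two reactions: the two methoxymethyl groups on N4 of `[BH3-][NH+](COC)COC` are (methoxycarbonyl)methyl groups in `[BH3-][NH+](CC(=O)OC)CC(=O)OC`. Everything else stays: the boron end, the hydrogen on nitrogen and the other reactant, `O=C=O`.

Where does that change sit relative to the reacting atoms? The reaction as drawn for the methoxymethyl member is `COC[NH+:4](COC)[BH3-:2].O=[C:3]=[O:5]>>COC[N:4](COC)[BH2:2].O=[CH:3][OH:5]`. Reading the labels, H2 goes from boron to C3 and H4 goes from nitrogen to O5: H2-C3 and H4-O5 form, B2-H2 and H4-N4 break. So the varied group stands directly on N4, an atom whose bond to H4 breaks, and B2, the atom bonded to N4, carries the other breaking bond.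

Three questions have to be answered before anything can be said about the group. How high is the barrier in each member? What happens around H4, and around H2, in each? And where does each step end?

Energies need their frame: the setting, unless another is named: electronic energy, ωB97M-V/def2-TZVP//B3LYP-D3(BJ)/def2-SVP, the gas phase, with a barrier measured from the separated molecules. With that stated, going from the (methoxycarbonyl)methyl member to the methoxymethyl member lowers the barrier in electronic energy above the separated molecules at ωB97M-V/def2-TZVP//B3LYP-D3(BJ)/def2-SVP in the gas phase by 5.4 kcal/mol, from 28.3 kcal/mol to 22.9 kcal/mol.

The barrier alone leaves the bonds at the saddle point unexamined. Each has to be looked at in turn, and for that bond orders are Wiberg bond orders in the IAO basis, at B3LYP-D3(BJ)/def2-SVP.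

The altered atom comes up for inspection at once: what has H4 done on its way from N4 to O5? The two members are about the same in the mean share of their change in bond order that the four forming and breaking bonds have made, the share of its change in bond order that H4-O5 has made and the share of its change in bond order that H4-N4 has made, all at the transition state.

That leaves the other hydrogen. B2 is bonded to the altered atom, and the question is how B2-H2 stands in each member. The share of its change in bond order that B2-H2 has made at the transition state of the (methoxycarbonyl)methyl member, 60%, is smaller than that at the transition state of the methoxymethyl member, 67%. The carbon end has to be checked on its own: the share of its change in bond order that H2-C3 has made at the transition state of the methoxymethyl member, 67%, is larger than that at the transition state of the (methoxycarbonyl)methyl member, 60%. Are the two bonds around H2 out of balance in either member? B2-H2 and H2-C3 are about equally far along at the transition state of the (methoxycarbonyl)methyl member, and at the transition state of the methoxymethyl member, B2-H2 and H2-C3 are about equally far along.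

How do these bonds stand against those around H4 in the methoxymethyl member? At the transition state of the methoxymethyl member, B2-H2 is further along than H4-N4, and at the transition state of the methoxymethyl member, H4-N4 is less advanced than H2-C3. At the oxygen end, at the transition state of the methoxymethyl member, H4-O5 is less advanced than H2-C3.

Evenness across the bonds is a separate question. The synchronicity at the transition state of the methoxymethyl member, 0.89, is smaller than that at the transition state of the (methoxycarbonyl)methyl member, 0.95. And the position along the path? The transition state is central in both members.

Where does each step end? The reaction energy in electronic energy between the separate, relaxed molecules of the two sides at ωB97M-V/def2-TZVP//B3LYP-D3(BJ)/def2-SVP in the gas phase for the (methoxycarbonyl)methyl member, 1.7 kcal/mol, is higher than that for the methoxymethyl member, -3.0 kcal/mol.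

One doubt remains: does the gap between the barriers depend on the level of theory? The barrier in electronic energy above the separated molecules at B3LYP-D3(BJ)/def2-SVP in the gas phase for the (methoxycarbonyl)methyl member, 20.3 kcal/mol, is higher than that for the methoxymethyl member, 15.1 kcal/mol.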